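Question: for the rearrangement `C[C:9](=O)[C:2](C)(C)[CH:3]1O[CH:1]1C>>C[C:9](=O)[CH:1](C)O[CH:3]=[C:2](C)C`, how long are the breaking bonds at the transition state, where does that transition state lie, and how high is the barrier?

On seeing the structures, the forecaster thought of an epoxide ring that opens while an acetyl group migrates. The drawn structures give the frame for that thought. In the reactant `C[C:9](=O)[C:2](C)(C)[CH:3]1O[CH:1]1C`, C1 and C3 are the two carbon atoms of the three-membered ring, C3 is bonded to the quaternary carbon C2, and C2 bears two methyl groups and the acetyl carbon C9. In the product `C[C:9](=O)[CH:1](C)O[CH:3]=[C:2](C)C`, C9 is bonded to C1, the oxygen links C1 and C3, and C2 and C3 are drawn with a double bond. Between the two drawings C1-C3 breaks, C9-C2 breaks, C1-C9 forms, and C2-C3 rises to a double bond. The four reacting atoms C1, C3, C2 and C9 make up a four-membered ring at the transition state.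

The forecaster reasoned that the ring oxygen would support C1 as the ring bond stretches. It expected ring opening to be the more advanced event, so the ring bond should be the more stretched of the two breaking bonds. The forecaster thought the acetyl group a natural leaving fragment from C2, and it expected the bond from C2 to the acetyl carbon to be somewhat less stretched. The forecaster judged both breaking bonds to be about equally divided between made and broken, so it expected a central transition state. For the barrier, the forecaster argued that a four-centre acyl migration with no base and no catalyst would be costly. It also reasoned that the oxygen and the carbonyl group should keep the cost beneath that of a purely hydrocarbon shift.

Now the calculation, geometry before energy. The saddle point shows 1.89 Å for C1-C3 and 1.83 Å for C9-C2 and 2.07 Å for C1-C9 at the transition state. On the two breaking bonds: C9-C2 at the transition state, 1.83 Å, is shorter than C1-C3, 1.89 Å. A word on terms: by bond order is meant the Wiberg bond order in the IAO basis, by charge the IAO charge, at B3LYP-D3(BJ)/def2-SVP on the data set's geometries. For the ring bond the calculation gives a bond order of 0.30 for C1-C3 at the transition state, and for the bond to the acetyl carbon a bond order of 0.56 for C9-C2. The new bond shows a bond order of 0.44 for C1-C9, and the future double bond a bond order of 1.18 for C2-C3. On how much each has changed: C1-C3 has made 70% of its change in bond order, and C9-C2 has made 41% of its change in bond order. For the new bond, C1-C9 has made 47% of its change in bond order. Over all three, the three forming and breaking bonds have made 52% of their change in bond order on average. The charges at the four reacting atoms come out as C1 with a charge of -0.04 e, C9 with a charge of 0.34 e and C2 with a charge of -0.03 e. The fourth atom is C3 with a charge of 0.23 e.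

The energies need a convention: unless something else is named, an energy here is an electronic energy at B3LYP-D3/TZVP in the gas phase, and a barrier is counted from the reactant as the data set optimised it on its own. Bond orders and charges are ours, at B3LYP-D3(BJ)/def2-SVP on the geometries of the RGD1 data set; the energies are that set's own, at B3LYP-D3/TZVP; the set assigned the saddle point to this reaction with a trained classifier, and it reports no path followed from it at a DFT level. The data set lists this step in the opposite direction: the side told here as the reactant is the one that it lists as the product, and the barrier told here is counted from the data set's own energies of the saddle point and of that side. The calculation gives a 69.2 kcal/mol barrier in electronic energy at B3LYP-D3/TZVP in the gas phase (above the reactant as the data set optimised it on its own). Between the two sides it gives a reaction energy of -10.5 kcal/mol in electronic energy at B3LYP-D3/TZVP in the gas phase (between the molecules of the two sides, each as the data set optimised it on its own). For the way back it gives a reverse barrier of 79.8 kcal/mol in electronic energy at B3LYP-D3/TZVP in the gas phase (above the product as the data set optimised it on its own).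

The verdicts, item by item. On the ring bond: the blind forecast of 2.15 Å for C1-C3 at the transition state came out 0.26 Å too long. On the bond to the acetyl carbon: the forecast of 2.02 Å for C9-C2 came out 0.19 Å too long. On the position of the saddle point: the blind forecast that the transition state would be central holds: the saddle point is central. On the barrier: the blind forecast of 37.0 kcal/mol for the barrier in electronic energy at B3LYP-D3/TZVP in the gas phase (above the reactant as the data set optimised it on its own) came out 32.2 kcal/mol too low.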